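`OC(C1[C@@H]2[C@@H](C(=C)[C@H](C2)O)[C@@H](OC=1)[O:1][C@H:11]1[C@H:3]([O:5]C(c2ccc(O)cc2)=O)[C@@H:8]([OH:4])[C@H:6]([OH:9])[C@H:7]([O:2]1)[CH2:10]O)=O`

Look first at what hangs on this sugar ring: a hydroxybenzoate ester on O5, free hydroxyls at O4 and O9, a hydroxymethyl group through C10, and at O1 a link to a fused ring system. That system joins a cyclopentane ring, bearing a hydroxyl and an exocyclic methylene, to an oxygen-containing ring bearing a carboxylic acid. You asked what the sugar ring in this molecule does, and here is the whole structure: `OC(C1[C@@H]2[C@@H](C(=C)[C@H](C2)O)[C@@H](OC=1)[O:1][C@H:11]1[C@H:3]([O:5]C(c2ccc(O)cc2)=O)[C@@H:8]([OH:4])[C@H:6]([OH:9])[C@H:7]([O:2]1)[CH2:10]O)=O`. Keep the drawing beside you as we go through it. The coordinates and energies come from a neural network potential named OrbMol v2. The ring in question runs C11-C3-C8-C6-C7-O2, and O2 closes it back onto C11. No bond forms or breaks: this is a tetrahydropyran ring leaving its chair. Now read the ring atom by atom. C11 holds O2 and O1, which makes it an acetal carbon, and the bond C11-O1 leads to a second acetal carbon in the fused system. Its neighbour C3 holds the ester through C3-O5, which places the aromatic ester directly beside that large glycosidic group. C8-O4 and C6-O9 are plain hydroxyl positions, and C7 holds the hydroxymethyl group. All five ring carbons therefore carry a group. The drawing leaves several things open. How do these groups stand in the chair? What shape does the ring reach at the other minimum? How much pucker remains at the top of the barrier? What does the trip cost in energy? In the chair, O1 on C11 is equatorial, O5 on C3 is equatorial, O4 on C8 is equatorial, O9 on C6 is equatorial and C10 on C7 is equatorial. A chair stands at the start and a boat-like form at the end. The total pucker of the ring reads 0.55 Å at the top of the barrier, against 0.57 Å in the chair and 0.73 Å in the boat-like form. Those shapes and the energies ahead share their origin. The potential imitates ωB97M-V with def2-TZVPD. Now for the cost of the motion. Barriers count from the starting form, in gas-phase electronic energy, if nothing else is said. Leaving the chair takes a 6.1 kcal/mol barrier in electronic energy. A single initial conformer lies behind the barrier. The same step comes to a barrier of 6.8 kcal/mol in free energy at 298 K, low modes after Grimme. The second minimum sits 2.5 kcal/mol above the first in electronic energy. In free energy at 298 K, end minus start is 3.1 kcal/mol. The ring then faces a return barrier of 3.6 kcal/mol in electronic energy. Other ways out of this chair, and the other chair, were not computed.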